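The forecaster could see the drawn structures, the list of bonds that change, and the boat shape asked for. It could see no energy, no length and no bond order. The reactant is `Fc1ccccc1[C:8]([CH2:4][O:7][CH:6]=[CH2:5])=[CH2:9]` and the product is `Fc1ccccc1[C:8](=[CH2:4])[CH2:9][CH2:5][CH:6]=[O:7]`.

What do the drawings alone say? C5 is the methylene end of the vinyl group on O7, and C9 is the methylene end of the alkene at C8. C8 also bears the fluorophenyl ring and C4, the methylene carbon attached to O7. C5-C9 forms and O7-C4 breaks. In the product O7 is the oxygen of an aldehyde at C6, and the alkene lies between C8 and C4. The reacting atoms make a ring of six at the transition state.

How high did the forecaster put the barrier? The forecaster reasoned that a boat arrangement would eclipse the two termini and align the reacting partners less well than a chair, so that it should cost extra energy. It thought that the aryl group on C8 would lend the allyl part some conjugative stabilisation and should take a little off the barrier. The fluorine was thought to be remote from the reacting atoms and was expected to tune the ring only weakly.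

What geometry did it picture? The forecaster argued that the aryl group would not change the geometry much, since that group was thought to sit on no bond-forming atom. It expected a transition state balanced between reactant and product, a central one.

Now the calculated geometry. The ether bond starts with O7-C4 measuring 1.42 Å at the reactant end of the path, and the optimised saddle point has O7-C4 measuring 1.94 Å at the transition state. On this breaking bond, the forecast of 1.95 Å for O7-C4 is 0.01 Å longer than the calculated value and counts as a hit.

The carbon-carbon contact comes next: the saddle point shows C5-C9 measuring 2.38 Å, against C5-C9 measuring 1.54 Å at the product end of the path. The blind forecast of 2.25 Å for C5-C9 at the transition state is 0.13 Å shorter than the calculated value and counts as a hit.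

How far have the two bonds come? Here charges are IAO charges and bond orders are Wiberg bond orders in the IAO basis, at B3LYP-D3(BJ)/def2-SVP. By that count O7-C4 stands at 56% of its change in bond order at the transition state, while C5-C9 stands at 31% of its change in bond order. In the calculation, on average the two forming and breaking bonds stand at 43% of their change in bond order. As to where the saddle point lies, the blind forecast that the transition state would be central holds: this is a central transition state.

Last, the energy. For the convention, what follows is electronic energy at ωB97X-D/def2-TZVP on geometries from B3LYP-D3(BJ)/def2-SVP in the gas phase wherever nothing else is named, with each barrier counted from the minimum at the reactant end of the path. The product side gives a -19.5 kcal/mol reaction energy in electronic energy between the minima at the two ends of the path at ωB97X-D/def2-TZVP//B3LYP-D3(BJ)/def2-SVP in the gas phase. The climb to the boat saddle point comes out as a barrier of 34.1 kcal/mol in electronic energy above the minimum at the reactant end of the path at ωB97X-D/def2-TZVP//B3LYP-D3(BJ)/def2-SVP in the gas phase. Against this number, the blind forecast of 31.0 kcal/mol for the barrier in electronic energy above the minimum at the reactant end of the path at ωB97X-D/def2-TZVP//B3LYP-D3(BJ)/def2-SVP in the gas phase lies 3.1 kcal/mol under the calculated value.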